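`N#CC[C:7]1=[CH:1][C@@H:4](c2ccccc2)[N:3]=[N:8][CH2:9]1`

What does exchanging the cyanomethyl group on C7 of `N#CC[C:7]1=[CH:1][C@@H:4](c2ccccc2)[N:3]=[N:8][CH2:9]1` for the methoxy group on C7 of `CO[C:7]1=[CH:1][C@H:4](c2ccccc2)[N:3]=[N:8][CH2:9]1` do to the barrier of this ring's fragmentation?

Each ring runs through C7, C1, C4, N3, N8 and C9 and back to C7, with a double bond between C7 and C1, another between N3 and N8, and a phenyl group on C4. Written out, the reaction of the cyanomethyl member is `N#CC[C:7]1=[CH:1][C@@H:4](c2ccccc2)[N:3]=[N:8][CH2:9]1>>N#CC[C:7](/[CH:1]=[CH:4]/c1ccccc1)=[CH2:9].[N:3]#[N:8]`, and that of the methoxy member is `CO[C:7]1=[CH:1][C@H:4](c2ccccc2)[N:3]=[N:8][CH2:9]1>>CO[C:7](/[CH:1]=[CH:4]/c1ccccc1)=[CH2:9].[N:3]#[N:8]`. Two bonds break, C4-N3 and C9-N8, and the two nitrogen atoms leave as one molecule. In the carbon skeleton, C4-C1 rises to a double bond, C7-C9 rises to a double bond, and C1-C7 drops to a single bond; in the departing nitrogen, N3-N8 rises to a triple bond. An open chain remains, with the phenyl group at one end.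

The varied group stands on C7, and C7 belongs to neither breaking bond. It is joined directly to C9, which loses its bond to N8. It is also joined to C1, and C1 is joined to C4, the other carbon that loses a bond to nitrogen. The change therefore sits next to a reacting atom, on the carbon between the two ends of the new chain.

Several things are open. Does the barrier respond to the group at all, and in which direction? Does C9-N8, the breaking bond beside the group, stand differently at the transition state in the two members? Does C4-N3, on the carbon bearing the phenyl group, stand differently too? And where does each member's step end?

What follows is electronic energy at ωB97M-V/def2-TZVP on geometries from B3LYP-D3(BJ)/def2-SVP in the gas phase, with each barrier counted from the reactant at its lowest located minimum, wherever nothing else is named. For the barrier itself, going from the cyanomethyl member to the methoxy member raises the barrier in electronic energy above the reactant at its lowest located minimum at ωB97M-V/def2-TZVP//B3LYP-D3(BJ)/def2-SVP in the gas phase by 2.0 kcal/mol, from 10.9 kcal/mol to 12.9 kcal/mol.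

Now to the transition states, beginning with C9-N8, the bond on the carbon joined to C7, and then turning to C4-N3. Bond orders are Wiberg bond orders in the IAO basis, at B3LYP-D3(BJ)/def2-SVP. Setting the members side by side for these two bonds, the two members are about the same in the mean share of their change in bond order that the two breaking bonds have made, the share of its change in bond order that C4-N3 has made, the share of its change in bond order that C9-N8 has made and the synchronicity, all at the transition state. As for the position of the saddle point along the path, the transition state is early in both members.

At the end of the path stand `C=C(/C=C/c1ccccc1)CC#N` and `C=C(/C=C/c1ccccc1)OC`, each beside `N#N`. For this end of the step, the reaction energy in electronic energy between the separate, relaxed molecules of the two sides at ωB97M-V/def2-TZVP//B3LYP-D3(BJ)/def2-SVP in the gas phase for the cyanomethyl member, -40.3 kcal/mol, and that for the methoxy member, -40.4 kcal/mol, are about the same.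

One further comparison comes from the method that produced the geometries: the barrier in electronic energy above the reactant at its lowest located minimum at B3LYP-D3(BJ)/def2-SVP in the gas phase for the cyanomethyl member, 7.5 kcal/mol, and that for the methoxy member, 8.3 kcal/mol, are about the same.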